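Start with what the drawings show, and with nothing else. The first molecule is `CC(=O)O/[CH:6]=[CH:4]/[CH:7]=[CH:5]/C`. Its chain of four carbons runs C6, C4, C7, C5. The end carbon C6 carries the ester group through its oxygen, and the other end carbon C5 carries a methyl group. The second molecule is `C[C:3]#[C:2]C#N`. Its triple bond joins C3, which bears a methyl group, to C2, which bears the cyano group. Neither molecule has the same group on both reacting ends, and that raises the first question: which end can meet which?

There are two answers. Path 1 is `CC(=O)O/[CH:6]=[CH:4]/[CH:7]=[CH:5]/C.C[C:3]#[C:2]C#N>>CC(=O)O[C@H:6]1[CH:4]=[CH:7][C@@H:5](C)[C:3](C)=[C:2]1C#N`, where C5-C3 forms and C6-C2 forms. Path 2 is `CC(=O)O/[CH:6]=[CH:4]/[CH:7]=[CH:5]/C.C[C:3]#[C:2]C#N>>CC(=O)O[C@H:6]1[CH:4]=[CH:7][C@@H:5](C)[C:2](C#N)=[C:3]1C`, where C5-C2 forms and C6-C3 forms. Either way a six-membered ring closes, with `CC(=O)O[C@H:6]1[CH:4]=[CH:7][C@@H:5](C)[C:3](C)=[C:2]1C#N` as the product of path 1 and `CC(=O)O[C@H:6]1[CH:4]=[CH:7][C@@H:5](C)[C:2](C#N)=[C:3]1C` as the product of path 2. In both rings C7-C4 rises to a double bond, while C5-C7 and C4-C6 drop to single bonds and C2-C3 drops from a triple to a double bond. The two paths differ in the neighbours they create. On path 1 the ester-bearing carbon sits beside the cyano-bearing carbon, and the two methyl-bearing carbons sit beside each other. On path 2 each methyl-bearing carbon sits beside the carbon of a different group.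

What would one expect from these structures alone? The forecaster reasoned that the lone pair of the ester oxygen would make the remote end C5 the more nucleophilic terminus. It reasoned that the cyano group would make C3 the more electrophilic carbon of the alkyne. The forecaster judged that the charge matching would be best with C5 on C3 and C6 on C2, and worse on path 2. The forecaster thought that the adjacent methyl groups of path 1 would narrow the gap but should not overturn it. The forecaster expected that path 1 would have the lower barrier.

Unless something else is named, an energy here is an electronic energy at ωB97M-V/def2-TZVP on geometries from B3LYP-D3(BJ)/def2-SVP in the gas phase and a barrier is counted from the separated molecules. As for the two barriers, the blind forecast that path 1 would have the lower barrier does not hold: the barrier in electronic energy above the separated molecules at ωB97M-V/def2-TZVP//B3LYP-D3(BJ)/def2-SVP in the gas phase on path 2, 20.7 kcal/mol, and that on path 1, 20.2 kcal/mol, are about the same.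

The next thing to ask is what each transition state looks like. By bond order is meant the Wiberg bond order in the IAO basis, at B3LYP-D3(BJ)/def2-SVP. On path 1, C5-C3 joins the two methyl-bearing carbons, and C6-C2 joins the ester-bearing carbon to the cyano-bearing carbon. The optimised saddle point has lengths of 2.19 Å for C5-C3 and 2.45 Å for C6-C2 at the transition state of path 1. How far has each contact come? C5-C3 has made 35% of its change in bond order, and C6-C2 has made 21% of its change in bond order.

The same questions apply on path 2. There C6-C3 joins the ester-bearing carbon to the methyl-bearing carbon of the former triple bond, and C5-C2 joins the methyl-bearing end of the chain to the cyano-bearing carbon. The computed saddle point has lengths of 2.46 Å for C5-C2 and 2.16 Å for C6-C3 at the transition state of path 2. Again, how far has each contact come? C5-C2 has made 23% of its change in bond order, and C6-C3 has made 35% of its change in bond order.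

Where do these two saddle points stand between the molecules and the ring? The transition state is early in both paths.

How much weight can the gap between the barriers carry? The barrier in electronic energy above the separated molecules at ωB97M-V/def2-TZVP//B3LYP-D3(BJ)/def2-SVP in the gas phase of path 1 and that of path 2 lie 0.5 kcal/mol apart, which counts as about the same. On that gap, path 1 and path 2 lie too close to name a winner.

Do the two rings themselves differ in energy? The reaction energy in electronic energy between the separate, relaxed molecules of the two sides at ωB97M-V/def2-TZVP//B3LYP-D3(BJ)/def2-SVP in the gas phase on path 2, -61.8 kcal/mol, and that on path 1, -61.2 kcal/mol, are about the same.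

One check remains, with the energies taken at the level of the geometries: the barrier in electronic energy above the separated molecules at B3LYP-D3(BJ)/def2-SVP in the gas phase on path 2, 14.2 kcal/mol, and that on path 1, 13.7 kcal/mol, are about the same.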